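What sits at the reacting atoms of `C[c:4]1nc[cH:7][n:1][n:3]1.C[C:9]#[C:8]Br>>C[c:4]1nc[cH:7][c:8](Br)[c:9]1C.[N:1]#[N:3]`? In the triazine `C[c:4]1nc[cH:7][n:1][n:3]1`, a ring of six atoms, C4 bears a methyl group and lies between N3 and an unlabelled ring nitrogen; C7 bears a hydrogen and lies between N1 and an unlabelled ring carbon. In the alkyne `C[C:9]#[C:8]Br`, C8 bears the bromine and C9 a methyl group.

The step drawn here, read from left to right, is a Diels-Alder reaction of a triazine or pyridazine with an alkyne in which dinitrogen leaves in the same kinetic step. From the saddle point the path followed at this level leads down to the aromatic ring and dinitrogen and passes the bicyclic adduct's geometry without stopping at a minimum.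

Which new bonds does the drawing ask for? Two form: C4-C9 joins the two methyl-bearing carbons, and C7-C8 joins the carbon bearing hydrogen to the carbon bearing bromine.

Which bonds are lost? Two break, C4-N3 and N1-C7, and N1 leaves the ring with N3 as dinitrogen `[N:1]#[N:3]`, in which N3-N1 is a triple bond.

What does the new ring hold? In the pyridine `C[c:4]1nc[cH:7][c:8](Br)[c:9]1C`, C4, C9, C8 and C7 stand in a row, and C9-C8, the triple bond of the alkyne, is a ring bond. The two methyl groups stand on neighbouring carbons, with the bromine next to C9.

The zero of every barrier is the separated molecules; every barrier here is an electronic energy at B3LYP-D3(BJ)/def2-SVP; the geometries are those optimised in the gas phase, and a solvent model enters by single-point energies on them. In a conductor-like polarizable continuum model of acetonitrile this step's barrier is 22.7 kcal/mol; in the SMD (solvation model based on density) continuum model of acetonitrile it is 23.6 kcal/mol; the shift with the change of model is +0.9 kcal/mol. Across the 208 steps counted in this class, this change of model moves the barrier by +0.9 kcal/mol in the median; +0.4 kcal/mol to +1.4 kcal/mol covers eight of ten steps; this step, itself counted, lies within that span. Should a further step of the class come up, to get the barrier in the SMD model of acetonitrile, add 0.9 kcal/mol to the one in the conductor-like model of acetonitrile, plus or minus 0.5 kcal/mol, the farthest that the span runs from its median; that margin is on the change of model alone; more than half of the median shift is margin here (0.5 kcal/mol of 0.9 kcal/mol): the direction carries to a further step, the size much less so. For the step at hand, 22.7 kcal/mol plus 0.9 kcal/mol gives 23.6 kcal/mol, the very value computed in the SMD model of acetonitrile, to the tenth; with nothing added the gap would be 0.9 kcal/mol.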